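Look at two bonds in `c12CC[N:5](Cc1oc(-c1ccccn1)n2)Cc1cc(C#N)ccc1.C=C[CH2:6][Br:8]>>C=C[CH2:6][N@+:5]1(Cc2cccc(C#N)c2)CCc2nc(-c3ccccn3)oc2C1.[Br-:8]`: N5-C6 forms and C6-Br8 breaks. The step is a displacement of halide from an alkyl halide by a tertiary amine. In the substrate N5 is bonded to three carbons; in the product it bears a formal positive charge and has C6 as a fourth carbon, and Br8 is a bromide ion. The substrate also carries a cyano group on its benzene ring and a pyridine ring on its five-membered ring of oxygen, nitrogen and carbon.

So how high is the barrier of this step? And when you hear one number for it, which kind of energy is that, and where does the count begin? Keep one convention in mind: barriers count from the separate molecules, as gas-phase electronic energy, where nothing else is named. Both energies and geometries were obtained with OrbMol v2 (a neural network potential). The calculation gives this step a barrier that comes to 24.8 kcal/mol above the isolated molecules, in electronic energy. The path began from one initial conformer.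

What comes next beyond the bare electronic energy? The treatment of low modes after Grimme gives each vibration an entropy between that of a harmonic oscillator and that of a free rotor, the softer the vibration the closer to the rotor, while zero-point energy and enthalpy stay harmonic. On this treatment, in free energy (298 K, 1 atm, Grimme's treatment of low modes), the barrier from the isolated molecules stands 15.1 kcal/mol above its value in electronic energy. The same saddle point, then, carries a barrier that comes to 39.9 kcal/mol above the isolated molecules, in free energy.

Now the other question: where does the count begin? With two partners, it can begin at the isolated molecules or at the pair they form. Back in electronic energy, the step carries a barrier that comes to 30.1 kcal/mol above the complex of both partners, in electronic energy. From the complex of both partners the electronic barrier is 5.3 kcal/mol higher than from the separated molecules. Last, free energy once more: here the saddle point shows a barrier that comes to 32.9 kcal/mol above the complex of both partners, in free energy. The potential approximates ωB97M-V in def2-TZVPD.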